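Trust nothing yet but the drawing, and begin at the reactant end of the path, where every bond still stands as drawn on the left: `COC(=O)[C:3]#[N+:7][O-:8].CC(=O)N=[C:6]=[O:2]>>COC(=O)[c:3]1[n:7][o:8]/[c:6](=N\C(C)=O)[o:2]1`.

On the left of the arrow, C3 carries the ester group and is joined by a triple bond to N7, which bears a formal positive charge. N7 is joined to O8, which bears a formal negative charge. The second partner has an acetyl group on a nitrogen atom, that nitrogen is joined by a double bond to C6, and C6 is joined by a double bond to O2. On the right of the arrow, C3, N7, O8, C6 and O2 stand in one five-membered ring. C3 keeps the ester group, and C6 keeps its double bond to the acetyl-bearing nitrogen, which lies outside the ring. Set the two sides against each other and two bonds must form: C3-O2 and O8-C6. Neither pair is bonded on the left. O2-C6 drops to a single bond, and C3-N7 drops to a double bond.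

The step drawn here, read from left to right, is a 1,3-dipolar cycloaddition of a nitrile oxide to an isocyanate. This way round at the carbon-oxygen double bond is one of several ways in which these two partners could add: at either double bond of the isocyanate group, and either way round at each; calculation alone does not settle which way such partners take in an experiment.

Two conventions come in here, ahead of any number. For the energies, unless the sentence names something else, read every energy as electronic energy at B3LYP-D3(BJ)/def2-SVP in the gas phase and every barrier as measured from the complex of the two partners. For the bonds, bond orders are Wiberg bond orders in the IAO basis.

Now the two pairs of atoms that have to meet. What distances do C3-O2 and O8-C6 have on the climb, and what energy goes with them? The point at 23% of the stretch of the path in which the bonds change has an electronic energy at B3LYP-D3(BJ)/def2-SVP in the gas phase of 32.1 kcal/mol above the complex of the two partners, with 2.11 Å for C3-O2 (bond order 0.14), 2.18 Å for O8-C6 (0.16).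

Do these two bonds change together or one after the other? Along the path C3-O2 and O8-C6 change together. And where does each of them reach the midpoint of its change? C3-O2 reaches half of its change at 56% of the stretch of the path in which the bonds change, and O8-C6 reaches half of its change at 59% of that stretch.

Where does the transition state lie? The transition state lies at 43% of that stretch. How high does it stand? The calculation gives a barrier that comes to 36.8 kcal/mol in electronic energy above the complex of the two partners at B3LYP-D3(BJ)/def2-SVP in the gas phase. Beside it stands a barrier that comes to 34.8 kcal/mol in electronic energy above the complex of the two partners at ωB97M-V/def2-TZVP//B3LYP-D3(BJ)/def2-SVP in the gas phase.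

How far have the two forming bonds come at that transition state, judged by their bond orders? The two forming bonds have made 33% of their change in bond order at the transition state, on average: by that measure (under 40% early, over 60% late) it is early; where it lies on the way, in per cent of the stretch, is another measure. Is either of C3-O2 and O8-C6 in front there? C3-O2 and O8-C6 are about equally far along at the transition state.

And past the transition state, where do C3-O2 and O8-C6 stand, and at what energy? The point at 97% of the stretch of the path in which the bonds change has an electronic energy at B3LYP-D3(BJ)/def2-SVP in the gas phase of 0.7 kcal/mol below the complex of the two partners, with 1.43 Å for C3-O2 (bond order 0.99), 1.44 Å for O8-C6 (0.96). The point at 97% of that stretch is not the path's end: its energy stands 6.7 kcal/mol above the minimum at the product end of the path. The step has a -7.4 kcal/mol reaction energy in electronic energy between the minima at the two ends of the path at B3LYP-D3(BJ)/def2-SVP in the gas phase. With the geometries unchanged, a better level, ωB97M-V/def2-TZVP, gives this step a reaction energy of -20.3 kcal/mol.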